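Which bonds does the step `C=C[C:2]#[N+:8][O-:6].CO[C@H](C)[CH:4]=[O:5]>>C=C[C:2]1=[N:8][O:6][C@H:4]([C@@H](C)OC)[O:5]1` make and change, and where does this step stand in its class? A vinyl group sits on C2 of `C=C[C:2]#[N+:8][O-:6]`, the carbon end of the nitrile oxide chain C2, N8, O6, with the positive formal charge on N8 and the negative one on O6. In `CO[C@H](C)[CH:4]=[O:5]`, C4 is the aldehyde carbon: it carries a hydrogen, its double bond to O5, and a neighbouring carbon that bears a methoxy group, a methyl group and a hydrogen. As drawn, from left to right, this step is a 1,3-dipolar cycloaddition of a nitrile oxide to a carbonyl group. The product is `C=C[C:2]1=[N:8][O:6][C@H:4]([C@@H](C)OC)[O:5]1`. Two new bonds form: C2-O5 joins the nitrile oxide carbon to the carbonyl oxygen, and O6-C4 joins the nitrile oxide oxygen to the carbonyl carbon. The bonds that are gone are multiple ones: the triple bond C2-N8 drops to a double bond, and the double bond O5-C4 drops to a single bond. The formal charges on N8 and O6 are gone from the product. C2 now bears the vinyl group, O5 and its double bond to N8. C4 bears its hydrogen, O5, O6 and the neighbouring carbon, and is drawn as a stereocentre. Five atoms, C2, O5, C4, O6 and N8, make up the ring of the product. All energies are electronic energies in the gas phase; both levels are run on one set of geometries, from B3LYP-D3(BJ)/def2-SVP; a reaction energy is the difference between the separate, relaxed molecules of the two sides. For this step the calculation gives a reaction energy of -30.8 kcal/mol at B3LYP/def2-SVP and of -36.0 kcal/mol at B3LYP-D3(BJ)/def2-SVP; that is a shift of -5.2 kcal/mol. Among the 73 steps counted for this class, the shift has a median of -5.1 kcal/mol, eight of ten from -5.7 kcal/mol to -4.2 kcal/mol; this step, one of those counted, lies inside that span. As to a further step of the class, the reaction energy at B3LYP-D3(BJ)/def2-SVP is estimated as the one at B3LYP/def2-SVP less 5.1 kcal/mol, usually to within 0.9 kcal/mol, that span's farthest reach from its median; that margin is on the change of level alone. Applied to this step, the rule turns -30.8 kcal/mol into -35.9 kcal/mol (less 5.1 kcal/mol); the calculation at B3LYP-D3(BJ)/def2-SVP has -36.0 kcal/mol, 0.1 kcal/mol away, inside the margin.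

How often such an estimate holds was counted on some computed cases of the class; for further cases it may hold less often.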